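`C[Si](C)(C)C[n:5]1[n:8][c:7](C)[o:3][c:4]1=O>>C[Si](C)(C)C[N-:5][N+:8]#[C:7]C.O=[C:4]=[O:3]`

`C[c:7]1[n:8][n:5](-c2ccc(C#N)cc2)[c:4](=O)[o:3]1>>C[C:7]#[N+:8][N-:5]c1ccc(C#N)cc1.O=[C:4]=[O:3]`

One class holds both reactions shown: taken from left to right as drawn, either one is a loss of carbon dioxide from a 1,3,4-oxadiazol-2(3H)-one to a nitrile imine.

The single change between the two structures is the group on N5: the (trimethylsilyl)methyl member carries a (trimethylsilyl)methyl group there, and the 4-cyanophenyl member carries a 4-cyanophenyl group. The left-hand side of each reaction is one molecule, a five-membered ring. Its ring atoms are C4, O3, C7, N8 and N5, and C4 also bears a doubly bonded oxygen. The right-hand side is two molecules: carbon dioxide, which holds C4 and O3, and an open chain running from C7 through N8 to N5. In both members, C7-O3 and N5-C4 are gone on the right-hand side, and the ring is gone with them. C4-O3 rises to a double bond, and C7-N8 is drawn as a triple bond on the right-hand side. The open chain carries a positive formal charge on N8 and a negative one on N5, charges that the left-hand side does not have. The changed group sits directly on N5, an atom whose bond to C4 breaks; N5 is bonded to C4 and N8 on the left-hand side and to N8 alone on the right-hand side. In the (trimethylsilyl)methyl member, a methylene carbon is bonded to N5 and carries the silicon. In the 4-cyanophenyl member, a benzene ring is bonded to N5 through one ring carbon, and the cyano group stands para to that carbon.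

A difference of 1.0 kcal/mol or less is too close to call; above that, the lower reaction energy is the more negative or less positive one; either member's reaction energy is a difference between the separate, relaxed molecules of the two sides: right-hand side less left-hand side; what is compared throughout is the electronic reaction energy in the gas phase; structures are not part of the comparison: reactants and products are those optimised at B3LYP-D3(BJ)/def2-SVP for both levels.

For the reaction energy at B3LYP-D3(BJ)/def2-SVP the calculation returns 50.4 kcal/mol for the (trimethylsilyl)methyl member and 42.9 kcal/mol for the 4-cyanophenyl member; the 4-cyanophenyl member's reaction energy is the lower of the two, by 7.5 kcal/mol.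

At ωB97M-V/def2-TZVP, 54.5 kcal/mol is computed as the reaction energy of the (trimethylsilyl)methyl member, 46.9 kcal/mol as that of the 4-cyanophenyl member: the 4-cyanophenyl member is lower in reaction energy by 7.6 kcal/mol.

Run the 4-cyanophenyl member's reaction forwards and the (trimethylsilyl)methyl member's backwards, on paper: the energy of that exchange is the 4-cyanophenyl member's reaction energy less the (trimethylsilyl)methyl member's.

As the level changes, the (trimethylsilyl)methyl member's reaction energy shifts by +4.1 kcal/mol, the 4-cyanophenyl member's by +4.0 kcal/mol; the difference reads -7.5 kcal/mol at B3LYP-D3(BJ)/def2-SVP and -7.6 kcal/mol at ωB97M-V/def2-TZVP and so changes by 0.1 kcal/mol.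

Within the class (86 counted pairs from 41 reactions), a reaction energy shifts by 4.2 kcal/mol in the median, a difference by 0.2 kcal/mol (sizes only); eight in ten differences change by 0.6 kcal/mol at most; ranking is possible at B3LYP-D3(BJ)/def2-SVP for 49 pairs: at ωB97M-V/def2-TZVP the ranking comes out the same in 49, opposite in none, too close to call in none; this pair was itself counted for the class.

Looking ahead to the next pair of this class, the difference at B3LYP-D3(BJ)/def2-SVP is kept as the estimate at ωB97M-V/def2-TZVP, with 0.6 kcal/mol either way covering eight cases out of ten; in 49 of the 49 ranked pairs the lower member stays the same; for a single reaction energy the median shift is 4.2 kcal/mol: at least twice a difference's 0.2 kcal/mol; the accuracy of either level is not what these counts test.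

This pair's own difference changes by 0.1 kcal/mol between the two settings, within the rule's 0.6 kcal/mol; at B3LYP-D3(BJ)/def2-SVP as at ωB97M-V/def2-TZVP, the lower reaction energy belongs to the 4-cyanophenyl member.

How often such an estimate holds was counted on some computed cases of the class; for further cases it may hold less often.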